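`O=c1o[cH:3][c:5](C(F)(F)F)[cH:4][cH:7]1.c1coc([C:6]#[CH:9])n1>>O=C1O[C@@H:3]2[C:5](C(F)(F)F)=[CH:4][C@H:7]1[CH:9]=[C:6]2c1ncco1`

`O=c1o[cH:3][c:5](C(F)(F)F)[cH:4][cH:7]1.O=[N+]([O-])c1ccc([C:6]#[CH:9])cc1>>O=C1O[C@H:3]2[C:5](C(F)(F)F)=[CH:4][C@@H:7]1[CH:9]=[C:6]2c1ccc([N+](=O)[O-])cc1`

The two reactions drawn here belong to one class: read from left to right, each is a Diels-Alder reaction of a 2-pyrone with an alkyne.

What stays the same in the oxazol-2-yl member and the 4-nitrophenyl member is the pyrone: a six-membered ring of one oxygen and five carbons, with a carbonyl carbon next to the ring oxygen. In ring order from that oxygen stand C3, C5, C4 and C7, and C7 is bonded to the carbonyl carbon. C3, C4 and C7 each carry one hydrogen, and C5 carries the trifluoromethyl group. The partner in each member is a terminal alkyne, with C9 as the end that carries hydrogen and C6 as the inner carbon. Both reactions make the same changes of bonding. No bond breaks as drawn. Two new bonds form: C7-C9 joins the ring carbon beside the carbonyl to the alkyne end, and C3-C6 joins the ring carbon beside the oxygen to the inner alkyne carbon. C5-C3 drops to a single bond, C7-C4 drops to a single bond, and C4-C5 rises to a double bond. C9-C6 drops to a double bond. The one changed group sits on C6, an atom that gains a bond: in the oxazol-2-yl member it is an oxazole ring attached through the carbon between its oxygen and nitrogen, and in the 4-nitrophenyl member a benzene ring with a nitro group para to the point of attachment. Each product is a bridged bicyclic lactone: C3 and C7 are the bridgeheads, linked by C5 and C4, by C6 and C9, and by the ester oxygen and the carbonyl carbon.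

Gaps of 1.0 kcal/mol or less are left uncalled; one set of geometries, from B3LYP-D3(BJ)/def2-SVP, serves both levels; the kind of energy and the medium stay the same throughout: electronic energy, in the gas phase; a barrier means, for both members, the height above the separated molecules. The oxazol-2-yl member comes to a barrier of 23.6 kcal/mol at B3LYP/def2-SVP, the 4-nitrophenyl member to one of 27.8 kcal/mol, a gap of 4.2 kcal/mol with the oxazol-2-yl member as the lower. At B3LYP-D3(BJ)/def2-SVP one finds a barrier of 13.9 kcal/mol for the oxazol-2-yl member and of 17.2 kcal/mol for the 4-nitrophenyl member; the gap is 3.3 kcal/mol, and the lower barrier is the oxazol-2-yl member's. From B3LYP/def2-SVP to B3LYP-D3(BJ)/def2-SVP the oxazol-2-yl member's barrier moves by -9.7 kcal/mol and the 4-nitrophenyl member's by -10.6 kcal/mol; the gap between the two, counted as the 4-nitrophenyl member's barrier less the oxazol-2-yl member's, changes from +4.2 kcal/mol to +3.3 kcal/mol, by 0.9 kcal/mol. Across 533 counted pairs of 315 reactions in this class, a gap moves by 0.9 kcal/mol in the median where a barrier moves by 9.3 kcal/mol (sizes alone), and by 2.0 kcal/mol or less in eight pairs of ten; among the 329 pairs with a called gap at B3LYP/def2-SVP the order is the same at B3LYP-D3(BJ)/def2-SVP for 238, the other way round for 6 and too close to call for 85; this pair is among those counted. Where a further pair of the class comes in, the gap at B3LYP-D3(BJ)/def2-SVP is estimated as the gap at B3LYP/def2-SVP, plus or minus 2.0 kcal/mol in eight cases of ten; a single barrier is another matter: its median move, 9.3 kcal/mol, is at least twice the gap's, 0.9 kcal/mol; the 2.0 kcal/mol comes from the spread of the gaps' moves and holds nothing of the error of either level. With 0.9 kcal/mol, the move of this pair's gap lies within the 2.0 kcal/mol that eight of ten keep; and the order stands: the lower barrier is the oxazol-2-yl member's at B3LYP/def2-SVP and at B3LYP-D3(BJ)/def2-SVP.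

How often such an estimate holds was counted on some computed cases of the class; for further cases it may hold less often.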